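Look at what surrounds the reacting atoms in `C[SiH2:6][C:2](C1OCCO1)=[O:7]>>C[SiH2:6][O:7][C:2]C1OCCO1`. On the left, C2 carries the doubly bonded O7, the silicon Si6 and a ring carbon. Si6 bears a methyl group and two hydrogens. The ring has five members, two of them oxygen. As drawn, from left to right, this step is a 1,2-shift of silicon from carbon to oxygen in an acylsilane. Which bonds change? Si6-C2 breaks, the new bond Si6-O7 forms, and C2-O7 drops to a single bond. On the right, C2 is left with two neighbours, O7 and the ring carbon.

What should you expect from the structures alone? The forecaster reasoned that silicon's liking for oxygen would favour the swap of a silicon-carbon bond for a silicon-oxygen bond. The forecaster argued that the carbonyl pi bond would be sacrificed and a carbene created, so the product should lie above the acylsilane. The forecaster expected the new silicon-oxygen bond to temper that cost. The forecaster judged that the barrier would come from a strong carbon-silicon bond largely breaking before the oxygen-silicon bond was well formed.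

So how high is the saddle point? What follows is electronic energy at ωB97M-V/def2-TZVP on geometries from B3LYP-D3(BJ)/def2-SVP in the gas phase, with each barrier counted from the reactant at its lowest located minimum, wherever nothing else is named. The step faces a barrier of 33.3 kcal/mol in electronic energy above the reactant at its lowest located minimum at ωB97M-V/def2-TZVP//B3LYP-D3(BJ)/def2-SVP in the gas phase. The blind forecast of 33.0 kcal/mol for the barrier in electronic energy above the reactant at its lowest located minimum at ωB97M-V/def2-TZVP//B3LYP-D3(BJ)/def2-SVP in the gas phase proved 0.3 kcal/mol too low, which counts as a hit.

Now change the kind of energy. Zero-point energy is the vibrational energy that a molecule keeps even in its lowest state. With that term included, you have a barrier of 32.4 kcal/mol in electronic energy with zero-point energy above the reactant at its lowest located minimum at ωB97M-V/def2-TZVP//B3LYP-D3(BJ)/def2-SVP in the gas phase. What about enthalpy? There the calculation has a barrier of 32.0 kcal/mol in enthalpy above the reactant at its lowest located minimum at ωB97M-V/def2-TZVP//B3LYP-D3(BJ)/def2-SVP in the gas phase. Free energy comes next, as a barrier of 32.5 kcal/mol in free energy (harmonic, 1 atm) above the reactant at its lowest located minimum at ωB97M-V/def2-TZVP//B3LYP-D3(BJ)/def2-SVP in the gas phase. Treat the low modes after Grimme and you reach a barrier of 32.6 kcal/mol in free energy (low modes after Grimme, 1 atm) above the reactant at its lowest located minimum at ωB97M-V/def2-TZVP//B3LYP-D3(BJ)/def2-SVP in the gas phase. Then change the standard state: the harmonic treatment stands at a barrier of 32.5 kcal/mol in free energy (harmonic, 1 M) above the reactant at its lowest located minimum at ωB97M-V/def2-TZVP//B3LYP-D3(BJ)/def2-SVP in the gas phase. The low-mode treatment stands at a barrier of 32.6 kcal/mol in free energy (low modes after Grimme, 1 M) above the reactant at its lowest located minimum at ωB97M-V/def2-TZVP//B3LYP-D3(BJ)/def2-SVP in the gas phase.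

From where do you count? The minimum at the reactant end of the path is a starting point of its own, and from it you find a barrier of 33.1 kcal/mol in electronic energy above the minimum at the reactant end of the path at ωB97M-V/def2-TZVP//B3LYP-D3(BJ)/def2-SVP in the gas phase.

Where does the step lead? The calculation reports a reaction energy that comes to 28.1 kcal/mol in electronic energy between the minima at the two ends of the path at ωB97M-V/def2-TZVP//B3LYP-D3(BJ)/def2-SVP in the gas phase. You also meet a reaction energy that comes to 35.2 kcal/mol in electronic energy between the minima at the two ends of the path at B3LYP-D3(BJ)/def2-SVP in the gas phase. Beside these stands a reaction energy that comes to 28.3 kcal/mol in electronic energy between the reactant and the product, each at its lowest located minimum at ωB97M-V/def2-TZVP//B3LYP-D3(BJ)/def2-SVP in the gas phase. The blind forecast of 21.0 kcal/mol for the reaction energy in electronic energy between the reactant and the product, each at its lowest located minimum at ωB97M-V/def2-TZVP//B3LYP-D3(BJ)/def2-SVP in the gas phase proved 7.3 kcal/mol too low.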